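`CO[C:6]1=[CH:4][C@@H:8]2[C:1](=O)[O:9][C@H:11]1[C:5](SC)=[C:3]2C>>CO[c:6]1[cH:4][cH:8][c:3](C)[c:5](SC)[cH:11]1.O=[C:1]=[O:9]`

`CO[C:6]1=[CH:4][C@@H:8]2[C:1](=O)[O:9][C@H:11]1[C:5](OC)=[C:3]2C>>CO[c:6]1[cH:4][cH:8][c:3](C)[c:5](OC)[cH:11]1.O=[C:1]=[O:9]`

The two reactions drawn here belong to one class: read from left to right, each is a retro-Diels-Alder loss of carbon dioxide from the bicyclic adduct of a 2-pyrone and an alkyne.

The single change between the two structures is the group on C5: a methylthio group in the methylthio member, a methoxy group in the methoxy member. Each reactant is a bicyclic lactone built on a six-membered carbon ring. That ring runs C8, C4, C6, C11, C5, C3, with double bonds between C4 and C6 and between C3 and C5. C6 carries a methoxy group in both members, and C3 carries a methyl group. A bridge of two atoms, the carbonyl carbon C1 and the ester oxygen O9, spans the ring from C8 to C11. In both reactions the same two bonds break, C8-C1 and C11-O9, and no bond forms between atoms that were unbonded. O9-C1 rises to a double bond, and C1 and O9 leave with the carbonyl oxygen as carbon dioxide. The varied group stands on neither broken bond: C5 is bonded directly to C11, an atom that loses its bond to O9. The other product is a benzene ring made of the six ring carbons, with hydrogen on C4, C8 and C11, the methyl group on C3, the methoxy group on C6 and the varied group on C5.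

Every barrier below is an electronic energy at B3LYP-D3(BJ)/def2-SVP; which barrier is the lower is said only for gaps over 1.0 kcal/mol; the energies in both media rest on the geometries optimised in the gas phase; a barrier means, for both members, the height above the reactant at its lowest located minimum. The methylthio member comes to a barrier of 18.0 kcal/mol in the gas phase, the methoxy member to one of 16.2 kcal/mol; the gap is 1.8 kcal/mol, and the lower barrier is the methoxy member's. In a conductor-like polarizable continuum model of toluene one finds a barrier of 17.1 kcal/mol for the methylthio member and of 15.3 kcal/mol for the methoxy member; between the two lies a gap of 1.8 kcal/mol, the methoxy member being the lower. Set against the gas phase, the conductor-like model of toluene moves the methylthio member's barrier by -0.9 kcal/mol and the methoxy member's by -0.9 kcal/mol: taken as the methoxy member's barrier less the methylthio member's, the gap is -1.8 kcal/mol before the change and after, the same to the tenth. Among 329 counted pairs that 247 reactions of the class form, a single barrier moves by a median of 0.5 kcal/mol, the gap of a pair by a median of 0.2 kcal/mol, signs left aside; eight of ten gaps stay within 0.4 kcal/mol; 129 of the pairs have a gap that is called in the gas phase: in the conductor-like model of toluene the order is kept in 115 of these, turned round in none and too close to call in 14; this pair is among those counted. Turning to a further pair of the class, the gap in the conductor-like model of toluene is estimated as the gap in the gas phase, plus or minus 0.4 kcal/mol in eight cases of ten; against a gap's 0.2 kcal/mol, a barrier's own median move is 0.5 kcal/mol: twice as much or more; none of these numbers says how accurate the continuum model is. With 0.0 kcal/mol, the move of this pair's gap lies within the allowance of 0.4 kcal/mol; and the order stands: the lower barrier is the methoxy member's in the gas phase and in the conductor-like model of toluene.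

How often such an estimate holds was counted on some computed cases of the class; for further cases it may hold less often.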